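Seeing `c1cc([C:6]2=[CH:2][C@@H:7]([SiH3:3])[CH:1]=[CH:9]2)ccn1>>c1cc([C:6]2=[CH:9][C@H:1]([SiH3:3])[CH:7]=[CH:2]2)ccn1`, the forecaster thought at once of a silyl group able to slide around the ring. The step drawn here, read from left to right, is a [1,5]-sigmatropic shift of a silyl group around a cyclopentadiene ring.

The ring has five carbons: C6, C2, C7, C1 and C9. C6 carries the pyridyl group and is bonded to C2 and C9. C7 is the one tetrahedral ring carbon in the reactant; it holds the silyl group through Si3, which bears three hydrogens, and it is bonded to C2 and C1. C1 is bonded to C7 and C9. The reactant is drawn with its double bonds at C6-C2 and C1-C9. In the same step Si3-C7 breaks and Si3-C1 forms. C7-C2 and C9-C6 rise to double bonds, and C1-C9 and C6-C2 drop to single bonds. C1 is the tetrahedral ring carbon of the product.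

The forecaster reasoned that silyl groups should migrate readily because silicon is large and its bond to carbon long and polarisable. It pictured the silicon bridging C7 and C1 in a three-centre arrangement with a low-lying acceptor orbital. The forecaster thought the pyridyl group on C6 too remote from C7 and C1 to change the barrier by more than a small amount. Both partial silicon-carbon bonds were expected to stretch beyond a normal single bond and to remain within bonding contact. The forecaster reasoned that C7 and C1 occupy mirror-equivalent positions with respect to C6. It inferred that the silicon should stand equidistant from C1 and C7 at a transition state lying midway between the two ends.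

The energies of the step come next, and unless something else is named, an energy here is an enthalpy at ωB97M-V/def2-TZVP on geometries from B3LYP-D3(BJ)/def2-SVP in the gas phase, and a barrier is counted from the reactant at its lowest located minimum. Between the two sides the calculation places a reaction energy of 0.0 kcal/mol in enthalpy between the separate, relaxed molecules of the two sides at ωB97M-V/def2-TZVP//B3LYP-D3(BJ)/def2-SVP in the gas phase. The climb to the saddle point comes out as a barrier in enthalpy above the reactant at its lowest located minimum at ωB97M-V/def2-TZVP//B3LYP-D3(BJ)/def2-SVP in the gas phase that comes to 12.0 kcal/mol. The blind forecast of 14.5 kcal/mol for the barrier in enthalpy above the reactant at its lowest located minimum at ωB97M-V/def2-TZVP//B3LYP-D3(BJ)/def2-SVP in the gas phase was 2.5 kcal/mol too high.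

The geometry of the migrating group is the next question. The optimised end structures have Si3-C7 at 1.92 Å at the reactant end of the path and Si3-C1 at 1.92 Å at the product end of the path. For the bond that forms, the saddle point shows Si3-C1 at 2.16 Å at the transition state. The forecast of 2.36 Å for Si3-C1 was 0.20 Å too long. The bond that breaks has Si3-C7 at 2.16 Å. The forecast of 2.36 Å for Si3-C7 was 0.20 Å too long.

Electron distribution and bonding remain to be examined, and charges are IAO charges and bond orders are Wiberg bond orders in the IAO basis, at B3LYP-D3(BJ)/def2-SVP. For the migrating atom the calculation has 0.65 e on Si3 at the reactant end of the path and 0.68 e on Si3 at the transition state. The carbon it leaves has -0.35 e on C7 at the reactant end of the path and -0.24 e on C7 at the transition state. The carbon it reaches has -0.15 e on C1 at the reactant end of the path and -0.24 e on C1 at the transition state.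

The two bonds to silicon carry a bond order of 0.42 for Si3-C1 and a bond order of 0.42 for Si3-C7. Within the ring, one pair of bonds carries a bond order of 1.35 for C7-C2 and a bond order of 1.39 for C9-C6. The other pair carries a bond order of 1.36 for C1-C9 and a bond order of 1.39 for C6-C2.

The path runs in one stage. Si3-C1 has made 50% of its change in bond order at the transition state, and Si3-C7 has made 50% of its change in bond order. The two forming and breaking bonds have made 50% of their change in bond order on average. The blind forecast that the transition state would be central holds: the transition state is central.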